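`O=[C:9]([CH:3]=[N+:2]=[N-:5])[CH2:4]C1OCCO1`

Note to self on this pair. Bonds to make and break: C4-C3 forms, C4-C9 breaks and C3-N2 breaks, all in the same step, while C9-C3 rises to a double bond and N2 and N5 leave as a nitrogen molecule. Put simply, C4 moves over from C9 to C3. The whole change, drawn with its labels: `O=[C:9]([CH:3]=[N+:2]=[N-:5])[CH2:4]C1OCCO1>>[N:5]#[N:2].O=[C:9]=[CH:3][CH2:4]C1OCCO1`.

The two starting molecules are `[N-:5]=[N+:2]=[CH:3][C:9](=O)[CH2:4]C1OCCO1` and `N#CC[CH2:4][C:9](=O)[CH:3]=[N+:2]=[N-:5]`. They differ in one place, the group on C4. One member has the ring carbon between the two oxygens attached there; the other member has a methylene end carrying the cyano group. C4 is an atom that gains one bond and loses another, so the group stands directly on the moving carbon. C4 keeps its two hydrogens throughout, and nothing inside the ring or the cyano group is on the list of changing bonds.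

Open questions: what does swapping this group do to the barrier? What happens at C4 itself in each transition state? How does C3-N2 stand against the two bonds at C4? Where does each step end?

Energy convention for these notes: unless something else is named, an energy here is an electronic energy at ωB97M-V/def2-TZVP on geometries from B3LYP-D3(BJ)/def2-SVP in the gas phase, and a barrier is counted from the reactant at its lowest located minimum. For the swap, going from the 1,3-dioxolan-2-yl member to the cyanomethyl member raises the barrier in electronic energy above the reactant at its lowest located minimum at ωB97M-V/def2-TZVP//B3LYP-D3(BJ)/def2-SVP in the gas phase by 2.2 kcal/mol, from 32.4 kcal/mol to 34.6 kcal/mol.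

On to the transition states, with one convention to keep in mind: bond orders are Wiberg bond orders in the IAO basis, at B3LYP-D3(BJ)/def2-SVP. The group sits on C4, so the new bond at that atom comes up for inspection. C3-N2 is further along than C4-C3 at the transition state of the 1,3-dioxolan-2-yl member, and C3-N2 is further along than C4-C3 at the transition state of the cyanomethyl member.

Next up is the bond that C4 has to give up. At the transition state of the 1,3-dioxolan-2-yl member, C3-N2 is further along than C4-C9, and at the transition state of the cyanomethyl member, C3-N2 is further along than C4-C9.

How do the two members compare, bond by bond and in how evenly the bonds change? The two members are about the same in the mean share of their change in bond order that the three forming and breaking bonds have made, the share of its change in bond order that C4-C3 has made, the share of its change in bond order that C4-C9 has made, the share of its change in bond order that C3-N2 has made and the synchronicity, all at the transition state.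

Where on the path does the saddle point sit? The transition state is central in both members.

Now the end of the step, with the nitrogen molecule gone and the two products apart: the reaction energy in electronic energy between the separate, relaxed molecules of the two sides at ωB97M-V/def2-TZVP//B3LYP-D3(BJ)/def2-SVP in the gas phase for the 1,3-dioxolan-2-yl member, -35.3 kcal/mol, is lower than that for the cyanomethyl member, -32.3 kcal/mol.

One more look at the barriers, this time on the geometry's own level: the barrier in electronic energy above the reactant at its lowest located minimum at B3LYP-D3(BJ)/def2-SVP in the gas phase for the 1,3-dioxolan-2-yl member, 44.4 kcal/mol, and that for the cyanomethyl member, 44.8 kcal/mol, are about the same.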